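The ring in which the bonds change has six atoms, and the drawn step holds them all: `C/[CH:8]=[CH:2]/[CH:5]=[O:4].CCO[CH:9]=[C:3](C)C>>CCO[C@@H:9]1[O:4][CH:5]=[CH:2][C@@H:8](C)[C:3]1(C)C`. C8, C2, C5 and O4 come from `C/[CH:8]=[CH:2]/[CH:5]=[O:4]`, while C3 and C9 come from `CCO[CH:9]=[C:3](C)C`. The step drawn here, read from left to right, is a hetero-Diels-Alder reaction of a heterodiene with an alkene. Reading the two sides of the arrow, C8-C3 forms and O4-C9 forms, and these are the two new bonds that close the product ring. C5-O4 drops to a single bond, C8-C2 drops to a single bond, C3-C9 drops to a single bond, and C2-C5 rises to a double bond. The transition state is exo, with the ethoxy group as the reference. For anyone planning this reaction, the open matters are plain. How high is the barrier? Which figure does one quote, given that one saddle point can carry several numbers, all correct? How far apart do those numbers lie? And where does the step end up?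

To start, what follows is electronic energy at ωB97M-V/def2-TZVP on geometries from B3LYP-D3(BJ)/def2-SVP in the gas phase, with each barrier counted from the separated molecules, wherever nothing else is named. On that footing the calculation gives a barrier that comes to 21.2 kcal/mol in electronic energy above the separated molecules at ωB97M-V/def2-TZVP//B3LYP-D3(BJ)/def2-SVP in the gas phase. Zero-point energy is the first correction, and it brings a barrier that comes to 23.5 kcal/mol in electronic energy with zero-point energy above the separated molecules at ωB97M-V/def2-TZVP//B3LYP-D3(BJ)/def2-SVP in the gas phase. Enthalpy comes next, with a barrier that comes to 22.5 kcal/mol in enthalpy above the separated molecules at ωB97M-V/def2-TZVP//B3LYP-D3(BJ)/def2-SVP in the gas phase. As a shift, at B3LYP-D3(BJ)/def2-SVP in the gas phase, enthalpy in place of electronic energy raises the barrier, counted from the separated molecules, by 1.3 kcal/mol.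

The free energy of activation is the gap in free energy between the saddle point and the starting molecules, the quantity that enters a rate equation. Its first version is a barrier that comes to 37.6 kcal/mol in free energy (harmonic, 1 atm) above the separated molecules at ωB97M-V/def2-TZVP//B3LYP-D3(BJ)/def2-SVP in the gas phase. In shift form, at B3LYP-D3(BJ)/def2-SVP in the gas phase, free energy (harmonic, 1 atm) in place of electronic energy raises the barrier, counted from the separated molecules, by 16.4 kcal/mol. The low modes are the next choice, and treating them differently gives a barrier that comes to 37.8 kcal/mol in free energy (low modes after Grimme, 1 atm) above the separated molecules at ωB97M-V/def2-TZVP//B3LYP-D3(BJ)/def2-SVP in the gas phase. The standard state is the last choice. For the harmonic treatment, that choice yields a barrier that comes to 35.7 kcal/mol in free energy (harmonic, 1 M) above the separated molecules at ωB97M-V/def2-TZVP//B3LYP-D3(BJ)/def2-SVP in the gas phase. For the low modes after Grimme, it yields a barrier that comes to 35.9 kcal/mol in free energy (low modes after Grimme, 1 M) above the separated molecules at ωB97M-V/def2-TZVP//B3LYP-D3(BJ)/def2-SVP in the gas phase.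

That leaves the end of the path. The step has a reaction energy of -22.6 kcal/mol in electronic energy between the minima at the two ends of the path at B3LYP-D3(BJ)/def2-SVP in the gas phase. The step shows a reaction energy of -27.8 kcal/mol in electronic energy between the minima at the two ends of the path at ωB97M-V/def2-TZVP//B3LYP-D3(BJ)/def2-SVP in the gas phase.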